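What did the forecaster have in hand? The two drawn structures, the list of bonds that change, the method and the medium. What did it lack? Every number. I start from the same place.

The reactant is `C/[N:7]=[CH:8]/[C:9](=[O:6])[NH2:3]`. The product is `C[N:7]([CH:8]=[C:9]=[O:6])[NH2:3]`. I read the atoms off. N7 carries a methyl group and is doubly bonded to C8. C8 is joined to C9. C9 carries O6 and the amino nitrogen N3. In the product N3 sits on N7. So the amino group moves from one end of the chain to the other. N3-N7 forms. C9-N3 breaks. C8-N7 drops to a single bond. C9-C8 rises to a double bond. The atoms N3, C9, C8 and N7 make a ring of four at the transition state, and O6 stays outside it.

Now the forecaster's line of thought. The forecaster reasoned that the migrating nitrogen would be partly bonded to both ends of a four-membered arrangement. It reasoned that a shift of this kind would be geometrically and electronically costly, so it expected a high barrier. The forecaster argued that a conjugated amide bond would be traded for a weak bond between two nitrogens, and that the ketene would be a poor exchange for the amide. From that costly product side the forecaster inferred that the transition state should be late. In such a transition state the breaking bond was expected to be stretched well past a normal amide bond. The forming bond should be the shorter of the two, the forecaster thought, since product character would already be developed. It also thought that a four-membered structure would keep both partial bonds fairly long.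

Now I go to the geometry, one bond at a time. I take the new bond between the nitrogens. In the product it is a plain single bond, with N3-N7 measuring 1.41 Å at the product end of the path. The optimised saddle point has N3-N7 measuring 1.81 Å at the transition state. On that distance, the forecast of 1.85 Å for N3-N7 is 0.04 Å longer than the calculated value and counts as a hit.

Then the amide bond. It starts with C9-N3 measuring 1.35 Å at the reactant end of the path. At the saddle point I find C9-N3 measuring 1.59 Å at the transition state. The forecast of 1.95 Å for C9-N3 is 0.36 Å longer than the calculated value. The guess that the forming bond would be the shorter of the two does not hold: at the saddle point it is the longer.

What moves in the imaginary mode? The structure has a single imaginary frequency of 762i cm-1. Within that mode, of the stretching of the two forming and breaking bonds in the imaginary mode, N3-N7 makes up 82%.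

Next, how far have the bonds come? I need a convention for that: by bond order is meant the Wiberg bond order in the IAO basis, by charge the IAO charge, at B3LYP-D3(BJ)/def2-SVP. In those terms, N3-N7 stands at 64% of its change in bond order at the transition state. For the other bond, C9-N3 stands at 38% of its change in bond order. And on average the two forming and breaking bonds stand at 51% of their change in bond order. The calculation also assigns a synchronicity of 0.74 at the transition state, and along the path the bonds change in one stage. As to where the saddle point lies, the blind forecast that the transition state would be late does not hold: this is a central transition state.

The charges on the two nitrogens come next. The amino nitrogen goes from -0.48 e on N3 at the reactant end of the path to -0.32 e on N3 at the transition state. The imine nitrogen goes from -0.25 e on N7 at the reactant end of the path to -0.12 e on N7 at the transition state.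

Only the energies remain. The convention: barriers are counted from the minimum at the reactant end of the path; unless something else is named they are given in electronic energy, in the gas phase, at ωB97M-V/def2-TZVP//B3LYP-D3(BJ)/def2-SVP. The two minima are separated by a reaction energy in electronic energy between the minima at the two ends of the path at ωB97M-V/def2-TZVP//B3LYP-D3(BJ)/def2-SVP in the gas phase that comes to 56.6 kcal/mol. The climb to the saddle point comes out as a 95.4 kcal/mol barrier in electronic energy above the minimum at the reactant end of the path at ωB97M-V/def2-TZVP//B3LYP-D3(BJ)/def2-SVP in the gas phase. Against that height, the blind forecast of 62.0 kcal/mol for the barrier in electronic energy above the minimum at the reactant end of the path at ωB97M-V/def2-TZVP//B3LYP-D3(BJ)/def2-SVP in the gas phase lies 33.4 kcal/mol under the calculated value.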